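`CN[C:7](=[O:5])[CH2:2]O`

Question: how does the carbon atom C2 of `CN[C:7](=[O:5])[CH2:2]O` pass from the carbonyl carbon C7 to the carbonyl oxygen O5, and what does the passage cost?

Begin at the reactant end of the path, with every bond as drawn in `CN[C:7](=[O:5])[CH2:2]O`. C7 is the carbonyl carbon of an amide. It carries the methylamino nitrogen, the doubly bonded oxygen O5 and the methylene carbon C2, and C2 in turn bears the hydroxyl group. O5 has only one neighbour, C7. The product is `CN[C-:7]=[O+:5][CH2:2]O`. There C2 with its hydroxyl group is attached to O5. C7 keeps only the nitrogen and O5 as neighbours and is drawn with a negative formal charge, while O5 is drawn with a positive one. Reading the two structures against each other gives the list of changes. The bond C7-C2 breaks. The bond O5-C2 forms. The methylene group therefore moves from one end of the carbonyl group to the other, and the three atoms C7, O5 and C2 are the ones that react. At the transition state they form a ring of three atoms.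

Three things are open. How high is the barrier? Where on the path does the transition state lie? How do the two bonds to C2 stand at the points along the way?

Two conventions come before any number. For the bonds, bond orders are Wiberg bond orders in the IAO basis. For the energies, unless something else is named, an energy here is an electronic energy at B3LYP-D3(BJ)/def2-SVP in the gas phase, and a barrier is counted from the minimum at the reactant end of the path.

Now follow C2 on its way. The thing to watch is the pair of distances from C2, one to the carbon it leaves and one to the oxygen it goes to. In the calculation, at 23% of the stretch of the path in which the bonds change the electronic energy at B3LYP-D3(BJ)/def2-SVP in the gas phase is 91.4 kcal/mol above the minimum at the reactant end of the path, with O5-C2 at 1.99 Å (bond order 0.16), C7-C2 at 1.91 Å (0.65).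

Where does the top of the path come? According to the computed path, the transition state comes at 38% of the stretch of the path in which the bonds change. As to its character, judged by how far the bond changes have come, the transition state is central. The climb to it is a barrier in electronic energy above the minimum at the reactant end of the path at B3LYP-D3(BJ)/def2-SVP in the gas phase that comes to 96.6 kcal/mol. An energy evaluated on the same geometries yields a barrier in electronic energy above the minimum at the reactant end of the path at ωB97M-V/def2-TZVP//B3LYP-D3(BJ)/def2-SVP in the gas phase that comes to 95.3 kcal/mol.

How do the two bonds to C2 progress? For the bond to carbon, C7-C2 reaches half of its change at 35% of the stretch of the path in which the bonds change. For the bond to oxygen, O5-C2 reaches half of its change at 48% of that stretch. As to the shape of the whole passage, the path runs in one stage.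

Beyond the top, look again at the same two distances and at the energy on the product side, where the methylene group is settling on O5: at 76% of the stretch of the path in which the bonds change the electronic energy at B3LYP-D3(BJ)/def2-SVP in the gas phase is 76.4 kcal/mol above the minimum at the reactant end of the path, with O5-C2 at 1.70 Å (bond order 0.71), C7-C2 at 2.15 Å (0.08).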